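`O=c1o[cH:4][cH:3][cH:5][c:7]1Cl.c1ccc([C:6]#[CH:2])nc1>>O=C1O[C@H:4]2[CH:3]=[CH:5][C@:7]1(Cl)[C:6](c1ccccn1)=[CH:2]2`

`O=c1o[cH:4][cH:3][cH:5][c:7]1C(F)(F)F.c1ccc([C:6]#[CH:2])nc1>>O=C1O[C@@H:4]2[CH:3]=[CH:5][C@@:7]1(C(F)(F)F)[C:6](c1ccccn1)=[CH:2]2`

Read from left to right, both reactions drawn here are of one class: each is a Diels-Alder reaction of a 2-pyrone with an alkyne.

One swap separates the two drawings: the chloro member has a chlorine atom on C7 of the pyrone, and the trifluoromethyl member has a trifluoromethyl group on that same atom. Everything else is shared, so one description does for both. The pyrone is a six-membered ring with one ring oxygen and a carbonyl carbon bonded to it. Going round from that oxygen: C4, C3, C5, C7, then back to the carbonyl carbon. So C4 is next to the ring oxygen, and C7 is next to the carbonyl carbon. The partner is an alkyne: C2 is its terminal carbon and carries hydrogen, while C6 is bonded to a pyridine ring, at the ring carbon next to the nitrogen.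

Two bonds form: C7-C6 and C4-C2. No bond breaks as drawn. Written with alternating bonds, the pyrone has its double bonds at C7-C5 and C3-C4. Each of these drops to a single bond, and C5-C3 rises to a double bond. The triple bond C6-C2 ends up as a double bond. Note for later: the changed group sits directly on a reacting atom. C7 is an end of the new bond C7-C6. The products are bridged bicyclic lactones with C4 and C7 as bridgeheads, linked by three two-atom bridges: the ring oxygen with the carbonyl carbon, C3 with C5, and C2 with C6.

Both levels use one set of geometries, optimised at B3LYP-D3(BJ)/def2-SVP; no lower barrier is named where the two lie within 1.0 kcal/mol; every barrier below is an electronic energy in the gas phase; a barrier means, for both members, the height above the separated molecules.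

The barriers at B3LYP-D3(BJ)/def2-SVP are 12.3 kcal/mol for the chloro member and 14.2 kcal/mol for the trifluoromethyl member; the gap is 1.9 kcal/mol, and the lower barrier is the chloro member's.

At ωB97M-V/def2-TZVP one finds a barrier of 19.5 kcal/mol for the chloro member and of 22.7 kcal/mol for the trifluoromethyl member, a gap of 3.2 kcal/mol with the chloro member as the lower.

The barriers move by +7.2 kcal/mol for the chloro member and by +8.5 kcal/mol for the trifluoromethyl member between B3LYP-D3(BJ)/def2-SVP and ωB97M-V/def2-TZVP; the gap between the two, counted as the trifluoromethyl member's barrier less the chloro member's, changes from +1.9 kcal/mol to +3.2 kcal/mol, by 1.3 kcal/mol.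

Taking the counted pairs of the class together, 533 pairs of 315 reactions, the same change of level moves a barrier by 4.6 kcal/mol in the median and a pair's gap by 0.6 kcal/mol, sizes without sign; eight of ten gaps move by 1.4 kcal/mol or less; among the 344 pairs with a called gap at B3LYP-D3(BJ)/def2-SVP the order is the same at ωB97M-V/def2-TZVP for 251, the other way round for 14 and too close to call for 79; this pair is among those counted.

With a further pair of the class in view, what the gap is at B3LYP-D3(BJ)/def2-SVP serves as the estimate at ωB97M-V/def2-TZVP, and eight of ten stay within 1.4 kcal/mol of that; the barriers themselves move at least twice as far: 4.6 kcal/mol in the median against 0.6 kcal/mol; the 1.4 kcal/mol comes from the spread of the gaps' moves and says nothing of the error of either level.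

For this pair the gap's move is 1.3 kcal/mol: within the 1.4 kcal/mol that covers eight cases of ten; the order of the two holds, with the chloro member the lower at B3LYP-D3(BJ)/def2-SVP as at ωB97M-V/def2-TZVP.

How often such an estimate holds was counted on some computed cases of the class; for further cases it may hold less often.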